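I look at the drawing before anything else: `C[C:6]1=[CH:11]C=[C:9](C(=O)C(F)(F)F)[CH2:1][CH2:7]1.Cl[C:3]#[CH:12]>>C[c:6]1[cH:11]c[c:9](C(=O)C(F)(F)F)[cH:1][cH:7]1.Cl[CH:3]=[CH2:12]`. Partner A is `C[C:6]1=[CH:11]C=[C:9](C(=O)C(F)(F)F)[CH2:1][CH2:7]1`, which bears C1, H1, C6, C7, H7, C9 and C11, and partner B is `[CH:12]#[C:3]Cl`, which bears C3 and C12. C1 and C7 are neighbours in a six-membered ring, and each carries a hydrogen that moves. C1 is bonded to C9, and C9 bears the trifluoroacetyl group. C7 is bonded to C6, and C6 bears the methyl group. In the other molecule, C3 bears the chlorine and C12 bears a hydrogen.

As drawn, from left to right, this step is a transfer of two hydrogens from a cyclohexadiene to an alkyne, drawn as one step.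

I list what has to change. H1-C1 breaks and C7-H7 breaks. H1-C12 forms and H7-C3 forms. The triple bond C12-C3 becomes a double bond, and the ring ends up as a benzene ring. That leaves me with open questions. How long are the four bonds at the saddle point? Do the two hydrogens travel at one stroke? Which partner gives electrons? What does the step cost?

I take the geometry now. The optimised transition state has 1.55 Å for H1-C12 and 1.49 Å for H7-C3 and 1.23 Å for H1-C1 and 1.25 Å for C7-H7 at the transition state. For comparison, the ring bonds begin with H1-C1 measuring 1.10 Å at the reactant end of the path and C7-H7 measuring 1.11 Å.

How far has each bond come? By bond order is meant the Wiberg bond order in the IAO basis, by charge the IAO charge, at B3LYP-D3(BJ)/def2-SVP. On the breaking side, the bond order of H1-C1 at the transition state, 0.63, and that of C7-H7, 0.61, are about the same. On the forming side, the bond order of H1-C12 at the transition state, 0.28, and that of H7-C3, 0.31, are about the same. In the calculation, the four forming and breaking bonds have made 33% of their change in bond order on average at the transition state. This is an early transition state.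

Now the one-stroke question. The path has a single stage. I check each pair of bonds. Along the path H7-C3 and H1-C12 change together, and along the path C7-H7 and H1-C1 change together.

Next, the flow of electrons. Partner A has given up 0.12 e of charge at the transition state, and partner B has taken up 0.12 e of charge at the transition state.

I turn to the energies. Unless something else is named, barriers are counted from the complex of the two partners and given in free energy (low modes after Grimme, 1 M), in the gas phase, at ωB97M-V/def2-TZVP//B3LYP-D3(BJ)/def2-SVP. How high is the climb? The calculation gives a 34.9 kcal/mol barrier at ωB97M-V/def2-TZVP//B3LYP-D3(BJ)/def2-SVP in the gas phase, in free energy (low modes after Grimme, 1 M), above the complex of the two partners.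

What does bending each partner into shape cost? The electronic distortion energy of partner A at B3LYP-D3(BJ)/def2-SVP in the gas phase, 22.0 kcal/mol, is larger than that of partner B, 15.2 kcal/mol. The 22.0 kcal/mol of electronic energy to distort partner A, the 15.2 kcal/mol of electronic energy to distort partner B and the electronic interaction energy of -15.9 kcal/mol between them add up to the barrier of 21.3 kcal/mol in electronic energy above the separated molecules at B3LYP-D3(BJ)/def2-SVP in the gas phase.

Where does the step end? I land on a reaction energy of -51.7 kcal/mol at ωB97M-V/def2-TZVP//B3LYP-D3(BJ)/def2-SVP in the gas phase, in free energy (low modes after Grimme, 1 M), between the minima at the two ends of the path.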